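`C[Si](C)(C)/[CH:3]=[CH:4]/[CH:8]=[CH2:5].N#C[C:2]#[CH:7]`

C5-C2 and C3-C7 are the two bonds to be made in this reaction: `C[Si](C)(C)/[CH:3]=[CH:4]/[CH:8]=[CH2:5].N#C[C:2]#[CH:7]>>C[Si](C)(C)[C@H:3]1[CH:4]=[CH:8][CH2:5][C:2](C#N)=[CH:7]1`. The step drawn here, read from left to right, is a Diels-Alder reaction with an alkyne as the dienophile.

What does each reactant bring to those bonds? The diene `C[Si](C)(C)/[CH:3]=[CH:4]/[CH:8]=[CH2:5]` is a chain of four carbons, C3, C4, C8 and C5, with double bonds between C3 and C4 and between C8 and C5. C5 is a methylene end, and C3 carries one hydrogen and a trimethylsilyl group. The dienophile `N#C[C:2]#[CH:7]` has a triple bond between C2 and C7: C2 bears a cyano group, C7 a hydrogen.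

What does the product look like? `C[Si](C)(C)[C@H:3]1[CH:4]=[CH:8][CH2:5][C:2](C#N)=[CH:7]1` is a single ring of six carbons, in the order C3, C4, C8, C5, C2, C7, with its two double bonds between C4 and C8 and between C2 and C7. C5 is a ring methylene, C7 links the silyl-bearing C3 to the cyano-bearing C2, and C3 is drawn as a stereocentre of one configuration.

What becomes of the bonds already there? No pair of bonded atoms comes apart. C8-C4 rises to a double bond. C5-C8 and C4-C3 each drop to a single bond. C2-C7 drops to a double bond from the triple bond of the alkyne.

The comparison is of electronic energies in the gas phase; a reaction energy is the difference between the separate, relaxed molecules of the two sides; the two levels differ in how the energy is computed, not in the structures: the geometries are those of B3LYP-D3(BJ)/def2-SVP.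

At M06-2X/def2-TZVP this step's reaction energy is -67.0 kcal/mol; at ωB97M-V/def2-TZVP it is -69.4 kcal/mol: a shift of -2.4 kcal/mol.

In this class, with 393 steps counted, the same change of level shifts the reaction energy by -3.6 kcal/mol in the median, by -4.7 kcal/mol to -2.4 kcal/mol in eight of ten; this step, one of those counted, lies at the upper end of that span.

On a further step of the class, the reaction energy at ωB97M-V/def2-TZVP is estimated as the one at M06-2X/def2-TZVP less 3.6 kcal/mol, usually to within 1.2 kcal/mol (how far that span reaches from its median); such a margin covers the move from one level to the other and says nothing of the error left at the second.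

This step by the rule: -67.0 kcal/mol less 3.6 kcal/mol comes to -70.6 kcal/mol, against -69.4 kcal/mol at ωB97M-V/def2-TZVP; the difference, 1.2 kcal/mol, is inside the margin; without the median shift the two values lie 2.4 kcal/mol apart.

How often such an estimate holds was counted on some computed cases of the class; for further cases it may hold less often.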